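Bonds to track in `CO[CH:8]=[C:9]=O.COC(=O)OC[CH:4]=[O:5]>>COC(=O)OC[C@@H:4]1[C@@H:8](OC)[C:9](=O)[O:5]1`: C8-C4, C9-O5, C8-C9 and C4-O5. On the left stand two molecules, methoxyketene `COC=C=O` and an aldehyde `COC(=O)OCC=O`; on the right stands one, `COC(=O)OC[C@H]1OC(=O)[C@@H]1OC`. As drawn, from left to right, this step is a [2+2] cycloaddition of a ketene with a carbonyl compound to a beta-lactone.

Note on who is who, since the labels are easy to mix up. C8 is the end carbon of the ketene: it carries the methoxy group and one hydrogen, and it is double-bonded to C9. C9 is the central ketene carbon, with a double bond to C8 and a double bond to its own oxygen, and it carries no other group. C4 is the aldehyde carbon, with one hydrogen and a methylene group as its neighbours. O5 is the aldehyde oxygen, bonded to C4 alone. The methylene group next to C4 leads through an oxygen to a methyl carbonate group, so the carbonate stands one carbon away from the reacting aldehyde carbon.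

Now the changes. C8-C4 forms, joining the methoxy-bearing ketene carbon to the aldehyde carbon. C9-O5 forms, joining the central ketene carbon to the aldehyde oxygen. C8-C9 drops to a single bond. C4-O5 drops to a single bond. So two bonds form, and as drawn none breaks: both old pairs of atoms stay joined.

The product has one four-membered ring, made of three carbons and one oxygen. Going round it: C4, C8, C9, O5, and back to C4. C9 keeps the double bond to its own oxygen, which is now the ring carbonyl. C8 still carries the methoxy group and its hydrogen. C4 still carries its hydrogen and the methylene arm with the carbonate at its end. C4 and C8 are both stereocentres in the product as drawn, and neither is one in the reactants. Nothing in the methyl carbonate group changes its bonds, and the same goes for the methoxy group on C8.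

Counted from the complex of the two partners, the energies are electronic, at B3LYP-D3(BJ)/def2-SVP in the gas phase; how far a bond has come is measured by the share made of its change in Wiberg bond order from end to end of the path. This step's barrier is 14.6 kcal/mol and its reaction energy -35.2 kcal/mol. The saddle point in numbers: C8-C4 2.31 Å (bond order 0.25) and C9-O5 1.96 Å (bond order 0.31). At the saddle point the two forming bonds have come 28% of their way on the mean; its class, 342 steps computed alike, has a median of 34%, with eight of ten from 29% to 41%: this step lies at the lower edge of that span, within a point of its end. Up to a reaction energy of -30.7 kcal/mol, their median, these steps make up the more downhill half, with saddle points at a median of 32%; the other half at 36%: 4 points apart, the more downhill half the less far along, but step by step the tie is weak (a correlation of +0.33 between reaction energy and progress; under +0.50): in this class the two halves do not part clearly; this step is of the more downhill half. Three classes computed alike, in the order of their median reaction energies, each with that median and with the median of how far the bonds have come at its saddle points: a 1,3-dipolar cycloaddition of a nitrone to an alkyne, 223 steps: -43.3 kcal/mol, 31%; this step's class, 342 steps: -30.7 kcal/mol, 34%; a loss of dihydrogen from a five-membered ring (a 1,4-elimination across the ring), 128 steps: +10.1 kcal/mol, 47%. Eight of ten or more of the steps of this step's class keep within 7 points of its median; allow for as much on a next step of the class.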